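`FC(F)[C:2]1=[CH:1][C:7](=[O:6])[C:10](=[O:8])[O:3]1`

The difluoromethyl group stands on C2 of the five-membered ring of `[O:6]=[C:7]1[CH:1]=[C:2](C(F)F)[O:3][C:10]1=[O:8]`, and C2 also carries the ring oxygen O3 and the double bond to C1. C1 bears one hydrogen and links C2 to C7. C7 is a carbonyl carbon with O6, and its neighbour C10 is a second carbonyl carbon with O8, so the ring holds two adjacent carbonyl groups. O3 closes the ring through its bond to C10. Read around the ring, the atoms run C2, C1, C7, C10, O3. Besides its own oxygen O8, C10 therefore has two neighbours, O3 and C7.

The step as drawn is `FC(F)[C:2]1=[CH:1][C:7](=[O:6])[C:10](=[O:8])[O:3]1>>FC(F)[C:2]([CH:1]=[C:7]=[O:6])=[O:3].[C-:10]#[O+:8]`. Two bonds break, O3-C10 and C10-C7, and both belong to C10; no bond forms. C10 leaves with O8 as carbon monoxide, and C10-O8 rises to a triple bond. The product `[C-:10]#[O+:8]` is drawn with a negative formal charge on C10 and a positive one on O8. The remaining five heavy ring atoms minus C10 give an open chain. O3 now has C2 as its one neighbour, and O3-C2 rises to a double bond, so C2 becomes a ketone carbon that still bears the difluoromethyl group. C1-C2 drops to a single bond. C7 keeps O6 and C1, and C7-C1 rises to a double bond, which gives the ketene end of `O=C=CC(=O)C(F)F`.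

Each number in a solvent rests on single points at the gas-phase geometries, in electronic energy at B3LYP-D3(BJ)/def2-SVP, and is set against the gas phase; the barrier is counted from the minimum at the reactant end of the path; up to 0.5 kcal/mol counts as about the same. The calculation finds for the opening of this ring a barrier of 23.9 kcal/mol in the gas phase. With the conductor-like model, acetonitrile raises the barrier by 2.9 kcal/mol; toluene raises it by 1.5 kcal/mol. With SMD, acetonitrile raises the barrier by 4.0 kcal/mol; toluene raises it by 2.4 kcal/mol. The two continuum models part most for acetonitrile: SMD gives a barrier 1.1 kcal/mol higher than the conductor-like model. Charges are IAO charges. The labelled atoms are the ring atoms C1, C2, C7, C10 and O3 and the carbonyl oxygens O6 on C7 and O8 on C10; at them O3-C10 and C10-C7 break, O3-C2 and C7-C1 rise to double bonds, C10-O8 rises to a triple bond, and C1-C2 drops to a single bond. At the transition state the labelled atoms bear about as much charge, signs aside, as at the reactant end of the path. In every 100 steps computed alike whose labelled atoms bear about as much charge, signs aside, at the transition state, acetonitrile in the conductor-like model lowers the barrier in 48, raises it in 17 and leaves it about the same in 35: this step belongs to the 17 with the higher barrier; in SMD acetonitrile raises this step's barrier.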